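Start with what the drawing shows and trust nothing beyond it yet. In `C[CH:7]=[C:6]=O` the terminal carbon C7 carries a methyl group and a hydrogen, and the central carbon C6 carries the oxygen. In `O=[C:8]=[CH:5]Br` the terminal carbon C5 carries a bromine and a hydrogen, and the central carbon C8 carries the oxygen. The drawn product `C[C@H:7]1[C:8](=O)[C@H:5](Br)[C:6]1=O` holds a four-membered ring. Its ring atoms run C7, C6, C5, C8 and back to C7, with the methyl group on C7, the bromine on C5 and a carbonyl group on each of C6 and C8. Two bonds form, C7-C8 and C6-C5. C7-C6 drops to a single bond, and C5-C8 drops to a single bond as well.

The step drawn here, read from left to right, is a [2+2] cycloaddition of two ketenes to a cyclobutane-1,3-dione.

The drawing stops there: it holds connections, and a sceptic asks what may be inferred from connections alone. The forecaster reasoned that the terminal carbon of a ketene would act as its nucleophilic end and the central carbon as its electrophilic end. It thought the methyl group would enrich C7 in electron density. It thought the bromine on C5 would leave C8 a better acceptor. The best pairing should then be C7 attacking C8, and the forecaster expected that bond to develop first. C6-C5 would join the poorer nucleophile to the poorer electrophile, and it was thought to lag. The forecaster pictured a path in two stages through a single saddle. C7-C8 would form in the first stage with a zwitterion-like geometry developing, and C6-C5 would snap shut in the second. The forecaster concluded from the leading and trailing bonds that the transition state would be central. The polar match should keep the barrier modest.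

What has to be known before any of this can be weighed? Four things: how high the barrier stands, where the transition state lies, which new bond moves first, and how many stages the path has. And in what terms do the answers come? Throughout, the level is B3LYP-D3(BJ)/def2-SVP in the gas phase and the energies are given in electronic energy, unless something else is named; a barrier is counted from the complex of the two partners. Charges are IAO charges and bond orders are Wiberg bond orders in the IAO basis.

The place to begin is the pair of distances at the reacting carbons, C7 to C8 and C6 to C5, together with the energy beside them. At 2% of the stretch of the path in which the bonds change the electronic energy at B3LYP-D3(BJ)/def2-SVP in the gas phase is 6.6 kcal/mol above the complex of the two partners, with C7-C8 at 2.42 Å (bond order 0.11), C6-C5 at 2.96 Å (0.01).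

Next comes the saddle itself, and the plain question of where it stands on this stretch. The transition state lies at 30% of the stretch of the path in which the bonds change.

How high is it? The calculation gives a 14.3 kcal/mol barrier in electronic energy above the complex of the two partners at B3LYP-D3(BJ)/def2-SVP in the gas phase. Beside it stands a 16.0 kcal/mol barrier in electronic energy above the complex of the two partners at ωB97M-V/def2-TZVP//B3LYP-D3(BJ)/def2-SVP in the gas phase. The blind forecast of 25.0 kcal/mol for the barrier in electronic energy above the complex of the two partners at B3LYP-D3(BJ)/def2-SVP in the gas phase lies 10.7 kcal/mol over the calculated value.

A height says nothing yet about the shape of the saddle, so what do the two new bonds look like there? At the transition state, C6-C5 is less advanced than C7-C8. On its place along the path, the blind forecast that the transition state would be central holds: judged by how far the bond changes have come, the transition state is central.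

Can the sequence be pinned down with something firmer than one geometry? A useful yardstick is the point at which each bond has gone through its midpoint of change. C7-C8 is half changed at 22% of the stretch of the path in which the bonds change, and C6-C5 is half changed at 54% of that stretch. The blind forecast that C7-C8 would change before C6-C5 along the path holds: along the path C6-C5 lags behind C7-C8.

One question from the list is still open: how many stages are there? The forecast that the path would run in two stages does not hold: along the path the bonds change in one stage.

The same two distances need checking once more, at the point where the stretch of bond change runs out. At 100% of the stretch of the path in which the bonds change the electronic energy at B3LYP-D3(BJ)/def2-SVP in the gas phase is 12.4 kcal/mol below the complex of the two partners, with C7-C8 at 1.54 Å (bond order 0.91), C6-C5 at 1.63 Å (0.86). The point at 100% of that stretch is not the path's end: its energy stands 13.9 kcal/mol above the minimum at the product end of the path. The calculation gives a reaction energy of -26.3 kcal/mol in electronic energy between the minima at the two ends of the path at B3LYP-D3(BJ)/def2-SVP in the gas phase.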